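Here is what the forecaster could see: the two structures, the bonds that change, the level and the medium. No number from the calculation came its way. You have the same starting point, so look at the drawing: `C1CC[S:8]C1.[CH3:1][F:7]>>C1CC[S+:8]([CH3:1])C1.[F-:7]`.

As drawn, from left to right, this step is a bimolecular alkylation of a sulfide by an alkyl halide to a sulfonium salt.

Partner A is `C1CC[S:8]C1`, which bears S8, and partner B is `[CH3:1][F:7]`, which bears C1 and F7.

What can you read off the structures? S8 sits in a five-membered ring, flanked by two methylene groups, and C1 is a methyl carbon carrying F7. S8-C1 forms and C1-F7 breaks. The left side holds two neutral molecules, and the right side holds a cation and a fluoride anion.

How high should the barrier be? The forecaster judged that the methylene groups next to S8 would leave the approach to C1 open. The forecaster reasoned that the short, strong carbon-fluorine bond and the small, hard anion would make fluoride a poor leaving group. It argued that turning two neutral molecules into an ion pair should be uphill in itself, even with screening by the medium. The forecaster inferred a definite figure for the barrier from these two points.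

And what should the transition state look like? The forecaster reasoned that the step would be endothermic and that the carbon-fluorine bond would resist stretching, so the transition state should lie late. It expected C1-F7 to be stretched well past its normal length and S8-C1 to be quite advanced.

Now let us turn to the calculation. Ground rules first: the level is B3LYP-D3(BJ)/def2-TZVP//B3LYP-D3(BJ)/ma-def2-SVP (with p functions on hydrogen) in a conductor-like polarizable continuum model of acetonitrile and the energies are given in electronic energy, unless something else is named; a barrier is counted from the separated molecules; the geometries were optimised in that medium too.

So how high is the climb? The calculation gives a barrier of 23.1 kcal/mol in electronic energy above the separated molecules at B3LYP-D3(BJ)/ma-def2-SVP (with p functions on hydrogen) in a conductor-like polarizable continuum model of acetonitrile. Next comes a barrier of 24.8 kcal/mol in electronic energy above the separated molecules at B3LYP-D3(BJ)/def2-TZVP//B3LYP-D3(BJ)/ma-def2-SVP (with p functions on hydrogen) in a conductor-like polarizable continuum model of acetonitrile. The blind forecast of 35.0 kcal/mol for the barrier in electronic energy above the separated molecules at B3LYP-D3(BJ)/def2-TZVP//B3LYP-D3(BJ)/ma-def2-SVP (with p functions on hydrogen) in a conductor-like polarizable continuum model of acetonitrile came out 10.2 kcal/mol too high.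

What about the two sides of the step? Between them the calculation places a reaction energy of 16.0 kcal/mol in electronic energy between the separate, relaxed molecules of the two sides at B3LYP-D3(BJ)/def2-TZVP//B3LYP-D3(BJ)/ma-def2-SVP (with p functions on hydrogen) in a conductor-like polarizable continuum model of acetonitrile.

How is the climb made up? The 0.2 kcal/mol of electronic energy to distort partner A, the 39.7 kcal/mol of electronic energy to distort partner B and the electronic interaction energy of -16.8 kcal/mol between them add up to the barrier of 23.1 kcal/mol in electronic energy above the separated molecules at B3LYP-D3(BJ)/ma-def2-SVP (with p functions on hydrogen) in a conductor-like polarizable continuum model of acetonitrile.

Now you can look at the geometry, beginning with the bond that breaks. The optimised structure has C1-F7 measuring 1.41 Å at the reactant end of the path, and the saddle point brings C1-F7 measuring 1.94 Å at the transition state. The forecast of 1.95 Å for C1-F7 came out 0.01 Å too long, which counts as a hit.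

What about the bond that forms? At the far end of the path you find S8-C1 measuring 1.81 Å at the product end of the path, and the saddle point has S8-C1 measuring 2.28 Å at the transition state. The forecast of 2.15 Å for S8-C1 came out 0.13 Å too short, which counts as a hit.

Across the reacting carbon, the three atoms make an angle S8-C1-F7 of 180° at the transition state.

How far have the two bonds come? You need a yardstick for that question: the charges are IAO charges and the bond orders are of Wiberg's kind, in the IAO basis, at B3LYP-D3(BJ)/ma-def2-SVP (with p functions on hydrogen). At the saddle point you read a bond order of 0.54 for S8-C1 at the transition state and a bond order of 0.34 for C1-F7. S8-C1 has covered 53% of the way to its product bond order, and C1-F7 has covered 63% of the way to its product bond order. The two forming and breaking bonds have made 58% of their change in bond order on average. The blind forecast that the transition state would be late does not hold: the saddle point is central.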